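Read as drawn, the reaction `Fc1ccc([C:6]#[N+:2][N-:8][C:4](c2ccccc2)=[O:3])cc1>>Fc1ccc(-[c:6]2[o:3][c:4](-c3ccccc3)[n:8][n:2]2)cc1` has an aryl group on each carbon of its reacting chain. The step drawn here, read from left to right, is a ring closure of an N-acyl nitrile imine to a 1,3,4-oxadiazole.

The reactant is an open chain of five reacting atoms, in the order C6, N2, N8, C4, O3. C6 bears a phenyl ring with a fluorine atom para to the point of attachment. C4 bears an unsubstituted phenyl group and is the carbon of the carbonyl group, with O3 as its oxygen. Neither aryl group stands on a nitrogen atom, and no reacting atom bears a hydrogen. N2 carries the positive formal charge as drawn and N8 the negative one, and these two nitrogen atoms are bonded to each other. N2 is also joined to C6 by a triple bond, and N8 is joined to C4 by a single bond.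

The product `Fc1ccc(-c2nnc(-c3ccccc3)o2)cc1` holds the same atoms as the reactant and carries no formal charges. Each side of the reaction holds one molecule, and nothing is lost or taken up. The new ring has five members: one oxygen, two nitrogens and two carbons. Each of those carbons keeps its aryl group, the two nitrogen atoms stand next to each other, and the oxygen stands between the two carbons.

Now the step, bond by bond. The oxygen at one end of the chain bonds to the carbon at the other: C6-O3 forms, and it is the one new bond of the step. C6-N2, a triple bond in the reactant, drops to a double bond in a Kekulé drawing of the product. In that same drawing, N8-C4 rises to a double bond and C4-O3 drops to a single bond. C6 gains a neighbour: it has its aryl carbon and N2 in the reactant, and its aryl carbon, N2 and O3 in the product. C4 has its phenyl carbon, N8 and O3 on both sides, so its neighbours stay the same while the orders of its bonds to N8 and O3 change. The aryl groups stay on C6 and C4 throughout.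

Counted from the minimum at the reactant end of the path, the energies are electronic, at B3LYP-D3(BJ)/def2-SVP in the gas phase; how far a bond has come is measured by the share made of its change in Wiberg bond order from end to end of the path. The barrier comes to 6.4 kcal/mol, the reaction energy to -32.7 kcal/mol. At the saddle point C6-O3 measures 2.31 Å (bond order 0.21). There the forming bond has come 16% of its way; in its class, 44 steps computed alike, the median is 16% and eight of ten lie between 16% and 17%: this step lies at the lower edge of that span, within a point of its end. Cut in two at their median reaction energy, -31.9 kcal/mol, these steps stand so: the more downhill half has its saddle points at a median of 16%, the other half at 17%: within a point of each other: in this class the two halves do not part; this step is of the more downhill half. Three classes computed alike, in the order of their median reaction energies, each with that median and with the median of how far the bonds have come at its saddle points: this step's own class, 44 steps: -31.9 kcal/mol, 16%; 616 steps of the kind a hetero-Diels-Alder reaction of a diene with a heterodienophile: -15.4 kcal/mol, 43%; 159 steps of the kind a loss of dihydrogen from a five-membered ring (a 1,4-elimination across the ring): +9.0 kcal/mol, 47%. Eight of ten or more of the steps of this step's class keep within one point of its median; allow for as much on a next step of the class. On the same geometries the more reliable ωB97M-V/def2-TZVP gives this step a reaction energy of -41.3 kcal/mol. At ωB97M-V/def2-TZVP the median reaction energy for this step's class would be about -41 kcal/mol in place of -31.9 kcal/mol.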